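`O=C1CC[N+:9](=[CH2:4])[N-:2]1.CC(=O)[C:6](C)=[CH2:7]>>CC(=O)[C@:6]1(C)[CH2:4][N:9]2CCC(=O)[N:2]2[CH2:7]1`

`O=C1CC[N+:9](=[CH2:4])[N-:2]1.CS(=O)(=O)[C:6](C)=[CH2:7]>>CS(=O)(=O)[C@@:6]1(C)[CH2:4][N:9]2CCC(=O)[N:2]2[CH2:7]1`

The two reactions shown share their class: either one, taken from left to right as drawn, is a 1,3-dipolar cycloaddition of an azomethine imine to an alkene.

The acetyl member and the methylsulfonyl member start from one and the same azomethine imine: a five-membered ring with a ring carbonyl, a formal negative charge on N2 and a formal positive charge on N9, and the methylene carbon C4 double-bonded to N9. Its partner on the left-hand side is an alkene in each case: C7 is a terminal methylene double-bonded to C6, and C6 carries a methyl group and one further group. The right-hand side of each reaction is one neutral bicyclic molecule. Two bonds are new there, C4-C6 and N2-C7, and they close a second five-membered ring of C4, C6, C7, N2 and N9. C4-N9 and C6-C7 are double on the left and single on the right, and the formal charges on N2 and N9 are gone. The one group that changes is the one on C6: in the acetyl member it is acetyl, joined through its carbonyl carbon, and in the methylsulfonyl member it is methylsulfonyl, joined through sulfur. On both sides it sits directly on C6, an atom whose bonds change: an alkene carbon on the left, a ring carbon bonded to C4 and C7 on the right.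

Right-hand side less left-hand side, taken between the separate, relaxed molecules of the two sides: that is either member's reaction energy; lower means more negative or less positive, and a lower member is named only where the two differ by more than 1.0 kcal/mol; neither kind of energy has structures of its own: structures and harmonic frequencies are those of B3LYP-D3(BJ)/def2-SVP; the level B3LYP-D3(BJ)/def2-SVP and the gas phase are common to the four reaction energies; the zero-point-corrected energy of a molecule is its electronic energy together with what its harmonic vibrations hold at absolute zero.

In electronic energy the acetyl member shows a reaction energy of -39.1 kcal/mol, the methylsulfonyl member one of -46.1 kcal/mol; the difference comes to 7.0 kcal/mol, and the lower value belongs to the methylsulfonyl member.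

Taken in the zero-point-corrected energy, the reaction energy is -34.1 kcal/mol in the acetyl member's case and -40.9 kcal/mol in the methylsulfonyl member's, so that the methylsulfonyl member lies 6.8 kcal/mol lower.

On paper, the methylsulfonyl member's reaction forwards and the acetyl member's backwards add up to an exchange, whose energy is the methylsulfonyl member's reaction energy less the acetyl member's.

As the kind of energy changes, the acetyl member's reaction energy shifts by +5.0 kcal/mol, the methylsulfonyl member's by +5.2 kcal/mol: the difference goes from -7.0 kcal/mol to -6.8 kcal/mol, a change of 0.2 kcal/mol.

Within the class (288 counted pairs from 303 reactions), a reaction energy shifts by 4.9 kcal/mol in the median, a difference by 0.2 kcal/mol (sizes only); eight in ten differences change by 0.5 kcal/mol at most; a lower member is named in electronic energy in 200 pairs; in the zero-point-corrected energy that member stays lower in 184, gives way in none, and the call is too close in 16; this pair is one of the pairs counted for the class.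

On a further pair from this class, the difference in the zero-point-corrected energy can be put equal to the one in electronic energy, a rule that is off by 0.5 kcal/mol or less eight times out of ten; of the 200 ranked pairs the ranking survives in 184; for a single reaction energy the median shift is 4.9 kcal/mol: at least twice a difference's 0.2 kcal/mol; agreement between the two settings is counted; the accuracy of the harmonic treatment is a separate matter.

This pair: a change of 0.2 kcal/mol in the difference, within the 0.5 kcal/mol that covers eight pairs in ten; in electronic energy as in the zero-point-corrected energy, the lower reaction energy belongs to the methylsulfonyl member.

How often such an estimate holds was counted on some computed cases of the class; for further cases it may hold less often.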